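In `O=[C:8]=[CH:7]Br.C[CH:1]=[O:9]>>C[C@@H:1]1[C@@H:7](Br)[C:8](=O)[O:9]1`, the reacting carbon C7 of the ketene carries a bromine atom and a hydrogen atom, and its neighbour C8 carries an unlabelled oxygen atom through a double bond; on the other partner, C1 carries a methyl group and a hydrogen atom and is doubly bonded to O9. The reactants are bromoketene, `O=[C:8]=[CH:7]Br`, and acetaldehyde, `C[CH:1]=[O:9]`, and the product is `C[C@H:1]1[O:9][C:8](=O)[C@@H:7]1Br`. As drawn, from left to right, this step is a [2+2] cycloaddition of a ketene with a carbonyl compound to a beta-lactone. In the ketene, C8 stands between C7 and the unlabelled oxygen atom, with a double bond on each side, and it has no substituent beyond these two neighbours. C7 is the end of this cumulated chain and holds the halogen. In the aldehyde, the reacting double bond is C1-O9, the methyl group is the one carbon substituent at C1, and O9 carries no substituent. Two bonds form in this step. C7-C1 is a new carbon-carbon bond, between the bromine-bearing carbon of the ketene and the methyl-bearing carbon of the aldehyde. C8-O9 is a new carbon-oxygen bond, between the central carbon of the ketene and the aldehyde oxygen. No bond breaks outright: C7-C8 drops to a single bond, and C1-O9 drops to a single bond. The unlabelled oxygen atom remains doubly bonded to C8, so C8 becomes the carbonyl carbon of the ester group in the product. The ring of the product holds four atoms, three carbons and one oxygen. Read round it, C1 is bonded to C7, C7 to C8, C8 to O9, and O9 to C1. The outer groups pass into the product unchanged: the methyl group and a hydrogen atom remain on C1, and the bromine atom and a hydrogen atom remain on C7. The methyl group and the bromine atom therefore stand on adjacent ring carbons, and the ring oxygen O9 is flanked by C1 and C8. C1 and C7 are the two stereocentres of the product, and the structure as drawn defines the configuration at both. At B3LYP-D3(BJ)/def2-SVP in the gas phase: electronic energies, counted from the complex of the two partners; a bond's progress is the share made of its change in Wiberg bond order between the path's two ends. 21.3 kcal/mol up to the saddle point, -28.5 kcal/mol from end to end of the path. The saddle point has C7-C1 at 2.41 Å (bond order 0.28) and C8-O9 at 1.67 Å (bond order 0.54). The 342 steps of its class, computed alike, have a median of 34% for how far the two forming bonds have come at the saddle point, and eight of ten lie between 29% and 41%; here it is 38% on the mean: this step lies inside that span. Cut in two at their median reaction energy, -30.7 kcal/mol, these steps part so: the more downhill half has its saddle points at a median of 32%, the other half at 36%: 4 points apart, the more downhill half the less far along, but step by step the tie is weak (a correlation of +0.33 between reaction energy and progress; under +0.50): in this class the two halves do not part clearly; this step is of the less downhill half. Beside two other classes computed alike, from the most downhill on, each with its median reaction energy and the median of how far the bonds have come at its saddle points: a 1,3-dipolar cycloaddition of a nitrile imine to an alkyne, 149 steps: -107.9 kcal/mol, 15%; this step's class, 342 steps: -30.7 kcal/mol, 34%; a cheletropic loss of sulfur dioxide from a 3-sulfolene to a diene, 408 steps: +1.1 kcal/mol, 54%. In this step's class the bonds have come within 7 points of the class's median in eight of ten or more of the steps: so much to allow for on a next step of the class. At the more reliable ωB97M-V/def2-TZVP the median reaction energy for the cheletropic loss of sulfur dioxide from a 3-sulfolene to a diene would be about +14 kcal/mol in place of +1.1 kcal/mol.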